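Student: How high is the barrier of this step, and what does that word mean when one saddle point can carry so many numbers?

Tutor: Look at the groups on the reacting atoms in `COC(=O)C[N:8]=[N+:6]=[N-:2].c1coc(C[C:5]#[CH:3])n1>>COC(=O)C[n:8]1[n:6][n:2][cH:3][c:5]1Cc1ncco1`. N8, one end of the azide, carries a methylene that leads to the ester group, and N2 at the other end carries no substituent. C5, the inner alkyne carbon, carries a methylene that leads to the oxazole ring, while C3 at the end of the alkyne carries a hydrogen. Two bonds form, N8-C5 and N2-C3. The new ring of the product has five atoms, three of them nitrogen.

The step drawn here, read from left to right, is a 1,3-dipolar cycloaddition of an azide to an alkyne.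

From the structures the forecaster reasoned that neither substituent would activate its partner much. It expected both partners to bend before the new bonds paid back the cost. The forecaster thought that substituents on neighbouring ring atoms would push the barrier up. The forecaster argued that trading two pi bonds for two sigma bonds would release a lot of energy. It expected the cumulated azide unit to give up further energy on entering the ring.

Let us fix the terms: here the level is ωB97M-V/def2-TZVP//B3LYP-D3(BJ)/def2-SVP in the gas phase, energies are told in electronic energy and a barrier is measured from the separated molecules, save where something else is named. The calculation finds a barrier of 15.0 kcal/mol in electronic energy above the separated molecules at ωB97M-V/def2-TZVP//B3LYP-D3(BJ)/def2-SVP in the gas phase. On the height of this climb, the blind forecast of 25.0 kcal/mol for the barrier in electronic energy above the separated molecules at ωB97M-V/def2-TZVP//B3LYP-D3(BJ)/def2-SVP in the gas phase was 10.0 kcal/mol too high.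

Now walk through the kinds of energy, one at a time. Next stands a barrier of 16.1 kcal/mol in electronic energy with zero-point energy above the separated molecules at ωB97M-V/def2-TZVP//B3LYP-D3(BJ)/def2-SVP in the gas phase. Enthalpy comes with a barrier of 15.5 kcal/mol in enthalpy above the separated molecules at ωB97M-V/def2-TZVP//B3LYP-D3(BJ)/def2-SVP in the gas phase. The step to free energy brings a barrier of 30.2 kcal/mol in free energy (harmonic, 1 atm) above the separated molecules at ωB97M-V/def2-TZVP//B3LYP-D3(BJ)/def2-SVP in the gas phase. Treating the low modes after Grimme gives a barrier of 30.6 kcal/mol in free energy (low modes after Grimme, 1 atm) above the separated molecules at ωB97M-V/def2-TZVP//B3LYP-D3(BJ)/def2-SVP in the gas phase.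

The standard state of a free energy for dissolved species is the reference concentration at which every molecule is counted, given in moles per litre. On that footing the harmonic treatment yields a barrier of 28.3 kcal/mol in free energy (harmonic, 1 M) above the separated molecules at ωB97M-V/def2-TZVP//B3LYP-D3(BJ)/def2-SVP in the gas phase. The low modes after Grimme yield a barrier of 28.7 kcal/mol in free energy (low modes after Grimme, 1 M) above the separated molecules at ωB97M-V/def2-TZVP//B3LYP-D3(BJ)/def2-SVP in the gas phase.

Now ask where the count starts. The two molecules can meet in a complex, the minimum at the reactant end of the path, and that zero carries a barrier of 22.9 kcal/mol in electronic energy above the complex of the two partners at ωB97M-V/def2-TZVP//B3LYP-D3(BJ)/def2-SVP in the gas phase. The same zero, taken in free energy, carries a barrier of 24.6 kcal/mol in free energy (low modes after Grimme, 1 atm) above the complex of the two partners at ωB97M-V/def2-TZVP//B3LYP-D3(BJ)/def2-SVP in the gas phase. Counted from the complex of the two partners the barrier in electronic energy at B3LYP-D3(BJ)/def2-SVP in the gas phase is 10.7 kcal/mol higher than counted from the separated molecules. One caution: in a basis of this size each partner borrows the other's basis functions once the two are close, which lowers the complex and the transition state by a few kcal/mol against the separated molecules (basis-set superposition).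

Last, see where the step leads. The path ends with a reaction energy that comes to -70.8 kcal/mol in electronic energy between the minima at the two ends of the path at ωB97M-V/def2-TZVP//B3LYP-D3(BJ)/def2-SVP in the gas phase. The geometry method gives a reaction energy that comes to -69.4 kcal/mol in electronic energy between the minima at the two ends of the path at B3LYP-D3(BJ)/def2-SVP in the gas phase. The two sides as separate molecules show a reaction energy that comes to -78.2 kcal/mol in electronic energy between the separate, relaxed molecules of the two sides at ωB97M-V/def2-TZVP//B3LYP-D3(BJ)/def2-SVP in the gas phase. The blind forecast of -58.0 kcal/mol for the reaction energy in electronic energy between the separate, relaxed molecules of the two sides at ωB97M-V/def2-TZVP//B3LYP-D3(BJ)/def2-SVP in the gas phase was 20.2 kcal/mol too high.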